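Question: what changes, bond by bond and molecule by molecule, in the step `C[Si](C)(C)OC[C@:2]1([Cl:5])[N:7]=[N:9]1>>C[Si](C)(C)OC[C:2][Cl:5].[N:7]#[N:9]`, and how is its reaction energy corrected from one kind of energy to the other? The bonds to break are C2-N7 and C2-N9, and the drawing holds none to make. The step drawn here, read from left to right, is a loss of dinitrogen from a diazirine to a carbene. The reactant side holds a single molecule with a three-membered ring of one carbon and two nitrogen atoms. The ring carbon is C2, and its partners in the ring are N7 and N9. Those two nitrogens share a double bond, and each has one further bond, the one to C2. Outside the ring, C2 carries the chlorine Cl5 and a methylene group. That methylene group leads through an oxygen to a silicon bearing three methyl groups. The product side holds two molecules. One is dinitrogen, made of N7 and N9 alone, and N7-N9 is drawn there as a triple bond. The other is the carbene, which holds C2, Cl5 and the silyl ether chain and has no ring. C2 has four bonds in the reactant and two in the carbene, and it bears no hydrogen on either side. Every atom on both sides is drawn with zero formal charge. For both reaction energies the reactant side's energy is taken off the product side's: a difference between the separate, relaxed molecules of the two sides; the class is one in which one molecule becomes two; energies, geometries and harmonic frequencies alike come from B3LYP-D3(BJ)/def2-SVP, gas phase; 298.15 K, every species an ideal gas at 1 atm. A correction of -14.9 kcal/mol leads from this step's reaction energy of 12.3 kcal/mol in electronic energy to -2.6 kcal/mol in free energy. By itself the entropy term is -11.8 kcal/mol: each of the two products has translation and rotation of its own, where the one reactant had a single share; beside the entropy term stands -3.1 kcal/mol of zero-point energy and thermal enthalpy. Whatever the class, over 8,144 computed steps in which one molecule becomes two, the largest with 24 non-hydrogen atoms, the median correction is -15.1 kcal/mol, four in five from -17.1 kcal/mol to -13.3 kcal/mol; for a step whose class is not counted, that gives: electronic reaction energy less 15.1 kcal/mol, margin 2.0 kcal/mol. That margin comes from the steps counted, most of which lose a small molecule, and does not hold for every class: many steps that split a molecule take off about 18 kcal/mol. Among 107 counted steps of this class the median correction is -14.3 kcal/mol; -14.8 kcal/mol to -12.9 kcal/mol holds four in five; the step told here stands under that range. To estimate the reaction energy in free energy of a further step of this class, take 14.3 kcal/mol off its electronic reaction energy and allow 1.4 kcal/mol, that range's farthest reach from its median; both margins are on the correction between the two kinds of energy, neither on the level's own error. On this step, by the count of molecules alone, 12.3 kcal/mol less 15.1 kcal/mol gives -2.8 kcal/mol, 0.2 kcal/mol from the computed -2.6 kcal/mol: inside the count's margin of 2.0 kcal/mol. The class's rule on this step: 12.3 kcal/mol less 14.3 kcal/mol gives -2.0 kcal/mol, 0.6 kcal/mol from the computed -2.6 kcal/mol, inside the class's margin of 1.4 kcal/mol; on this step the rule by the count of molecules is the closer of the two; a step beyond the end of the class's range that lies nearer the median can still lie inside the class's margin, which is that range's longer side. B3LYP-D3(BJ)/def2-SVP puts this step's electronic reaction energy too high: on the same geometries ωB97M-V/def2-TZVP gives +6.5 kcal/mol.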